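Both reactions start from the same chain and do the same thing to it, drawn here for the dimethoxymethyl member: `COC(OC)/[C:1](=[CH:4]/[CH-:5][N+:3]#[C:7]C)[CH3:8]>>COC(OC)[C:1](/[CH:4]=[CH:5]\[N:3]=[CH:7]\C)=[CH2:8]`. C8 is a methyl carbon on C1, C1 is double-bonded to C4, C4 joins C5, C5 carries the formal minus charge and joins N3, and N3 carries the formal plus charge and is triply bonded to C7. H8 moves from C8 to C7: H8-C7 forms and H8-C8 breaks. C8-C1 rises to a double bond, C4-C5 rises to a double bond, C1-C4 drops to a single bond, and N3-C7 drops to a double bond.

What differs is the group on C1. The dimethoxymethyl group stands there in one member, and the trimethylsiloxy group in the other: `C[C:7]#[N+:3][CH-:5]/[CH:4]=[C:1](\[CH3:8])O[Si](C)(C)C`. C1 is at neither end of the bonds that form or break, but it sits next to C8, the atom that loses H8. What does this exchange do to the barrier? And what does it do to the transition state?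

The barrier comes before anything else. Here the level is ωB97M-V/def2-TZVP//B3LYP-D3(BJ)/def2-SVP in the gas phase, energies are told in electronic energy and a barrier is measured from the minimum at the reactant end of the path, save where something else is named. From the dimethoxymethyl member to the trimethylsiloxy member the barrier in electronic energy above the minimum at the reactant end of the path at ωB97M-V/def2-TZVP//B3LYP-D3(BJ)/def2-SVP in the gas phase goes down by 1.2 kcal/mol, from 14.1 kcal/mol to 12.9 kcal/mol.

Now the transition states. The bond orders are of Wiberg's kind, in the IAO basis and the charges are IAO charges, at B3LYP-D3(BJ)/def2-SVP. The group stands beside C8. The next bond to ask about is H8-C8, and then H8-C7. How far has each come in the dimethoxymethyl member? At the transition state of the dimethoxymethyl member, H8-C8 and H8-C7 are about equally far along. And in the trimethylsiloxy member? At the transition state of the trimethylsiloxy member, H8-C8 and H8-C7 are about equally far along. Where on the path does the saddle point lie? The transition state is central in both members. Setting the members side by side, the two members are about the same in the share of its change in bond order that H8-C7 has made, the share of its change in bond order that H8-C8 has made, the charge on H8 and the charge on C7, all at the transition state.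

What of the atom beside the group? Turning to that carbon, the charge on C8 at the transition state of the dimethoxymethyl member, -0.36 e, is more positive than that at the transition state of the trimethylsiloxy member, -0.39 e.

Where does each step end? The reaction energy in electronic energy between the minima at the two ends of the path at ωB97M-V/def2-TZVP//B3LYP-D3(BJ)/def2-SVP in the gas phase for the trimethylsiloxy member, -25.0 kcal/mol, is lower than that for the dimethoxymethyl member, -22.7 kcal/mol.

How do the barriers look at the level of the geometries? The dimethoxymethyl member has an 11.8 kcal/mol barrier in electronic energy above the minimum at the reactant end of the path at B3LYP-D3(BJ)/def2-SVP in the gas phase for the dimethoxymethyl member. The trimethylsiloxy member has a 10.6 kcal/mol barrier in electronic energy above the minimum at the reactant end of the path at B3LYP-D3(BJ)/def2-SVP in the gas phase for the trimethylsiloxy member.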